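Let us start with what is on the board: `CC(=O)/[CH:4]=[N+:2](\C)[CH2-:8].C[CH:9]=[CH2:1]>>CC(=O)[C@@H:4]1[N:2](C)[CH2:8][C@H:9](C)[CH2:1]1`. In the dipole `[CH2-:8]/[N+:2](C)=[CH:4]/C(C)=O` an acetyl group sits on C4, a methyl group sits on the middle atom N2, and C8 is a methylene end. In the partner `[CH2:1]=[CH:9]C` a methyl group sits on C9, and C1 is a methylene end. Two bonds form, C4-C1 and C8-C9.

Now we make one change: we swap the methyl group on C9 for an acetoxy group, which gives the partner `C=COC(C)=O`. The change sits directly on an atom that gains a bond.

What should that do? The forecaster reasoned that the acetyl group would pull density from C4 and leave C8 as the nucleophilic end. The methyl group on C9 should donate only weakly. The forecaster reasoned that the oxygen lone pair of the acetoxy group would push density onto C1 and leave C9 comparatively positive. The forecaster expected that charge complementarity to lower the barrier, with C1 meeting C4 and C9 meeting C8. Conjugation should also stabilize the acetoxy alkene and eat part of that gain. The forecaster concluded that the acetoxy member would have the lower barrier, and it guessed a size for the gap.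

Unless something else is named, an energy here is an electronic energy at ωB97M-V/def2-TZVP on geometries from B3LYP-D3(BJ)/def2-SVP in the gas phase and a barrier is counted from the separated molecules. The blind forecast that the acetoxy member would have the lower barrier holds: the barrier in electronic energy above the separated molecules at ωB97M-V/def2-TZVP//B3LYP-D3(BJ)/def2-SVP in the gas phase for the acetoxy member, 3.5 kcal/mol, is lower than that for the methyl member, 5.8 kcal/mol. On the size, the blind forecast of 2.5 kcal/mol for the gap by which the acetoxy member would lie below the other, both barriers taken in electronic energy above the separated molecules at ωB97M-V/def2-TZVP//B3LYP-D3(BJ)/def2-SVP in the gas phase, came out 0.2 kcal/mol too large, which counts as a hit. From the methyl member to the acetoxy member, the barrier in electronic energy above the separated molecules at ωB97M-V/def2-TZVP//B3LYP-D3(BJ)/def2-SVP in the gas phase of the acetoxy member lies 2.3 kcal/mol below that of the methyl member.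

Now we look at the two transition states. We write C8-C9, the bond that ends on the changed atom, beside C4-C1 for each member. C4-C1 at the transition state of the methyl member, 2.46 Å, is longer than C8-C9, 2.25 Å, and C4-C1 at the transition state of the acetoxy member, 2.45 Å, is longer than C8-C9, 2.23 Å. As for the place on the path, the transition state is early in both members.

We turn to the charges, and by bond order is meant the Wiberg bond order in the IAO basis, by charge the IAO charge, at B3LYP-D3(BJ)/def2-SVP. The two members are about the same in the C4-C1 distance, the C8-C9 distance, the charge on C4 and the charge on C8, all at the transition state. The changed atom comes next: the charge on C9 at the transition state of the acetoxy member, 0.02 e, is more positive than that at the transition state of the methyl member, -0.14 e. At the atom beside it, the methyl member has C1 with a charge of -0.31 e at the transition state of the methyl member, and the acetoxy member has C1 with a charge of -0.33 e at the transition state of the acetoxy member.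

Then the end of the step: the reaction energy in electronic energy between the separate, relaxed molecules of the two sides at ωB97M-V/def2-TZVP//B3LYP-D3(BJ)/def2-SVP in the gas phase for the acetoxy member, -62.8 kcal/mol, is lower than that for the methyl member, -60.8 kcal/mol. We end with a second pair of barriers: the barrier in electronic energy above the separated molecules at B3LYP-D3(BJ)/def2-SVP in the gas phase for the methyl member, 2.3 kcal/mol, is higher than that for the acetoxy member, -0.1 kcal/mol.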